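Start with the drawing: `C[C:6](C)=[S+:7][O-:2].c1ccc(C[C:9]#[CH:5])nc1>>C[C:6]1(C)[S:7][O:2][C:9](Cc2ccccn2)=[CH:5]1`. On the left stands the partner `C[C:6](C)=[S+:7][O-:2]`, with two methyl groups on C6, and S7 joined to C6 and to the oxygen O2. Next to it stands a terminal alkyne, `[CH:5]#[C:9]Cc1ccccn1`. Its end carbon C5 carries only hydrogen, while C9 carries a methylene, and on that methylene hangs a 2-pyridyl ring. C6-C5 and O2-C9 are the new bonds. The drawing also has C6-S7 drop to a single bond and C5-C9 end as a double bond. The product is a five-membered ring.

The second reaction keeps the same partner and swaps the ring for a dimethoxymethyl group, giving the alkyne `[CH:5]#[C:9]CC(OC)OC`. The swap sits on the methylene next to C9, and no reacting atom carries the group itself.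

The forecaster reasoned that the saturated methylene would keep either group from conjugating with the triple bond. It reasoned that the weak inductive pull of the two groups would largely cancel. The forecaster thought that noncovalent contact would decide the matter. The forecaster pictured the flat pyridyl ring folding over the approaching partner at the transition state. The dimethoxymethyl group should offer only weaker contacts, and the forecaster judged that the ring would stabilise the transition state more. The forecaster concluded that the 2-pyridyl member would have the lower barrier and guessed a figure for the gap.

Unless something else is named, an energy here is an electronic energy at ωB97M-V/def2-TZVP on geometries from B3LYP-D3(BJ)/def2-SVP in the gas phase, and a barrier is counted from the separated molecules. The blind forecast that the 2-pyridyl member would have the lower barrier does not hold: the barrier in electronic energy above the separated molecules at ωB97M-V/def2-TZVP//B3LYP-D3(BJ)/def2-SVP in the gas phase for the 2-pyridyl member, 23.0 kcal/mol, is higher than that for the dimethoxymethyl member, 21.4 kcal/mol. On the size of the gap, the blind forecast of 1.5 kcal/mol for the gap by which the 2-pyridyl member would lie below the other, both barriers taken in electronic energy above the separated molecules at ωB97M-V/def2-TZVP//B3LYP-D3(BJ)/def2-SVP in the gas phase, came out 3.1 kcal/mol too large. In the calculation, the barrier in electronic energy above the separated molecules at ωB97M-V/def2-TZVP//B3LYP-D3(BJ)/def2-SVP in the gas phase of the 2-pyridyl member lies 1.6 kcal/mol above that of the dimethoxymethyl member.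

Now for each transition state. The varied group hangs one atom away from C9. The next bond to ask about is O2-C9, and then C6-C5. By bond order is meant the Wiberg bond order in the IAO basis, at B3LYP-D3(BJ)/def2-SVP. Set side by side, the two members are about the same in the mean share of their change in bond order that the two forming bonds have made, the share of its change in bond order that C6-C5 has made, the share of its change in bond order that O2-C9 has made and the synchronicity, all at the transition state. At the transition state of the 2-pyridyl member, C6-C5 is further along than O2-C9, and at the transition state of the dimethoxymethyl member, C6-C5 is further along than O2-C9. Along the path, the transition state is early in both members.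

At the product end, the reaction energy in electronic energy between the separate, relaxed molecules of the two sides at ωB97M-V/def2-TZVP//B3LYP-D3(BJ)/def2-SVP in the gas phase for the dimethoxymethyl member, -49.9 kcal/mol, and that for the 2-pyridyl member, -49.1 kcal/mol, are about the same. Both barriers also come from the geometry optimisation itself, where the barrier in electronic energy above the separated molecules at B3LYP-D3(BJ)/def2-SVP in the gas phase for the dimethoxymethyl member, 10.9 kcal/mol, and that for the 2-pyridyl member, 11.8 kcal/mol, are about the same.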